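How far along its path does the saddle point of this step lie, and does the step go with the others of its class?

Let us start from the drawing: `c1cncc([C:6]([CH:5]=[C:2]=[O:4])=[O:10])c1.CO[C:7]#[CH:8]>>CO[c:7]1[o:10][c:6](-c2cccnc2)[cH:5][c:2](=[O:4])[cH:8]1`. Look at what sits on and next to the reacting atoms. In the alpha-oxoketene `[O:4]=[C:2]=[CH:5][C:6](=[O:10])c1cccnc1`, C6 is a ketone carbon: it holds O10 by a double bond and carries a pyridine ring, joined through a ring carbon one atom removed from the nitrogen. C5 stands next to C6 and bears one hydrogen. C2, the ketene carbon, is doubly bonded to both C5 and O4 and carries no further group. In the alkyne `[CH:8]#[C:7]OC`, C7 carries a methoxy group, whose oxygen is bound directly to that carbon, and C8 at the other end bears one hydrogen. The pyridine ring therefore stands on the carbon next to O10, and the methoxy group stands on the alkyne carbon that O10 is going to meet.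

As drawn, from left to right, this step is a [4+2] cycloaddition of an alpha-oxoketene with an alkyne to a 4H-pyran-4-one.

Now follow the atoms. Four atoms of the alpha-oxoketene, O10, C6, C5 and C2, meet two of the alkyne, C7 and C8. Two bonds form: O10-C7 joins the ketone oxygen to the carbon with the methoxy group, and C2-C8 joins the ketene carbon to the alkyne carbon with the hydrogen. Each new bond ends at one end of the triple bond. No bond breaks as drawn. Along the chain of the alpha-oxoketene, O10-C6 drops to a single bond, C6-C5 rises to a double bond, and C5-C2 drops to a single bond. C7-C8 drops to a double bond.

The product `CO[c:7]1[cH:8][c:2](=[O:4])[cH:5][c:6](-c2cccnc2)[o:10]1` has a six-membered ring of one oxygen and five carbons. Walk around it: O10 is bonded to C6 and C7, C7 to C8, C8 to C2, C2 to C5, and C5 back to C6. The groups stay on the atoms that carried them: the methoxy group on C7, the pyridine ring on C6, and O4 on C2. C5 and C8 each keep their hydrogen and flank C2, while the two carbons with the ring and the methoxy group flank O10.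

How far a bond has come means the share that it has made of its change in Wiberg bond order between the path's two ends; energies are electronic, at B3LYP-D3(BJ)/def2-SVP, in the gas phase, counted from the complex of the two partners. This step's barrier is 8.7 kcal/mol and its reaction energy -68.3 kcal/mol. At the saddle point O10-C7 measures 2.66 Å (bond order 0.02) and C2-C8 measures 2.13 Å (bond order 0.29). 14%: so far, on the mean, the two forming bonds have come at the saddle point; over 244 steps of the class, computed alike, the median is 24%, and the middle eight tenths run from 15% to 27%: this step lies at the lower edge of that span, within a point of its end. Up to a reaction energy of -58.4 kcal/mol, their median, these steps make up the more downhill half, with saddle points at a median of 23%; the other half at 25%: in this class the bonds have come less far at the saddle points of the more downhill steps; this step is of the more downhill half. Beside two other classes computed alike, from the most downhill on, each with its median reaction energy and the median of how far the bonds have come at its saddle points: this step's own class, 244 steps: -58.4 kcal/mol, 24%; 131 steps of the kind a transfer of two hydrogens from formic acid to a carbonyl group, drawn as one step: -17.1 kcal/mol, 42%; 36 steps of the kind a [2+2] cycloreversion of a beta-lactam to an alkene and an isocyanate: +13.8 kcal/mol, 66%. In 0 of every 100 steps of this step's class the bond that stands in O10-C7's place is further along at the saddle point than the one in C2-C8's, in 67 the other way round; in 33 the two are level or no call can be made; in this step C2-C8 is the further along. A next step of this step's class has 9 points to allow for around the class's median: eight of ten or more of its steps keep within that; less far the more downhill that next step is.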